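Picture what the forecaster had on the desk: the two drawn molecules, the product, the list of bonds that change, and the question. What was missing? Every number of the calculation. Let us start where it started, with the structures. To fix the names, partner A is `CC(C)(C)[CH:2]=[N+:8]=[N-:5]`, which bears C2, N5 and N8, and partner B is `COC(=O)[C:4]#[C:3]C(F)(F)F`, which bears C3 and C4. In partner A you see a tert-butyl group on C2, then N8 with a formal positive charge and N5 with a formal negative one. In partner B the triple bond runs between C3, which carries the trifluoromethyl group, and C4, which carries the ester group. The product is `COC(=O)[C:4]1=[C:3](C(F)(F)F)[C@@H:2](C(C)(C)C)[N:8]=[N:5]1`, a ring of five atoms as drawn. Which bonds have to be made? C2-C3 forms and N5-C4 forms, and the reacting atoms C2, N8, N5, C4 and C3 make up a ring of five atoms at the transition state.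

Now the reasoning. The forecaster reasoned that the ester group and the trifluoromethyl group would make the alkyne a good acceptor of electrons. It reasoned that the tert-butyl group would make the carbon end of the diazo compound more nucleophilic. The main interaction was expected to be donation from that carbon into the alkyne, so the carbon-carbon contact was expected to be the tighter of the two. The forecaster thought that the ester group was the better acceptor, so the nitrogen end should close onto its carbon over a clearly longer distance. What about the height of the climb? A well-matched pair should react easily, the forecaster argued, while the tert-butyl group and the cost of bringing two molecules together would add something to the free energy. The forecaster judged that trading two pi bonds for two sigma bonds and a ring would release much energy. From that release it inferred that the transition state should lie early on the path.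

So much for the view from the structures alone; now you can follow the computed path. Begin with the geometry of the saddle point. Where does the carbon-carbon contact stand? The optimised structure has a C2-C3 distance of 2.24 Å at the transition state. The forecast of 2.25 Å for C2-C3 came out 0.01 Å too long, which counts as a hit. And the contact at the nitrogen end? There the same structure shows an N5-C4 distance of 2.45 Å. On this second distance, the forecast of 2.62 Å for N5-C4 came out 0.17 Å too long. For scale, the finished ring has a C2-C3 distance of 1.50 Å at the product end of the path and an N5-C4 distance of 1.43 Å.

Distances are one view of the saddle point; the electrons are another, and you need a definition for that: by bond order is meant the Wiberg bond order in the IAO basis, by charge the IAO charge, at B3LYP-D3(BJ)/def2-SVP. With that settled, you find a C2-C3 bond order of 0.31 at the transition state and an N5-C4 bond order of 0.18. How much charge has passed between the two molecules? In the calculation partner A has given up 0.25 e of charge at the transition state, and partner B has taken up 0.25 e of charge at the transition state. How far have the new bonds come? Here on average the two forming bonds stand at 23% of their change in bond order at the transition state. As to the place of the saddle point on the path, the blind forecast that the transition state would be early holds: this is an early transition state.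

That leaves the energies, and before any of them a word on the convention: what follows is free energy (harmonic, 1 atm) at M06-2X/def2-TZVP on geometries from B3LYP-D3(BJ)/def2-SVP in the gas phase wherever nothing else is named, with each barrier counted from the separated molecules. Look at the far end of the path, where the ring is closed. The calculation gives a reaction energy of -37.9 kcal/mol in free energy (harmonic, 1 atm) between the separate, relaxed molecules of the two sides at M06-2X/def2-TZVP//B3LYP-D3(BJ)/def2-SVP in the gas phase. And how high is the climb itself? The saddle point corresponds to a barrier in free energy (harmonic, 1 atm) above the separated molecules at M06-2X/def2-TZVP//B3LYP-D3(BJ)/def2-SVP in the gas phase that comes to 21.0 kcal/mol. Set against this number, the blind forecast of 18.5 kcal/mol for the barrier in free energy (harmonic, 1 atm) above the separated molecules at M06-2X/def2-TZVP//B3LYP-D3(BJ)/def2-SVP in the gas phase came out 2.5 kcal/mol too low.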